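How high is the barrier of this step, and which of its several numbers deserves the name?

Let us read the step as drawn: `CO[C:1]([C@@H:2](C)[CH2:9][CH:8]=[CH2:3])=[CH2:7]>>CO/[C:1](=[CH:2]\C)[CH2:7][CH2:3][CH:8]=[CH2:9]`. C1 carries the methoxy group and is double-bonded to the methylene end C7. Next to it stands C2, which bears a methyl group and is joined to C9. C9 is a methylene group joined to C8, and C8 is double-bonded to the terminal methylene C3. From the two structures, C3-C7 forms, C9-C2 breaks, C2-C1 rises to a double bond, C8-C9 rises to a double bond, C1-C7 drops to a single bond and C3-C8 drops to a single bond.

The step drawn here, read from left to right, is a Cope rearrangement.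

The reacting atoms form a ring of six atoms at the saddle point, with the shape of a chair.

Now to what the structures lead one to expect. The forecaster reasoned that the methoxy group on C1 would stabilise the transition state and lower the barrier somewhat. The forecaster reasoned that the methyl group on C2 would give a little stabilisation to the loosening bond. It expected a barrier somewhat under that of an unsubstituted diene. The forecaster thought that the product would gain from trading a terminal methylene for a trisubstituted double bond carrying the methyl group. It expected a mildly downhill step.

Before any number, we must fix what is being counted. Here the level is ωB97M-V/def2-TZVP//B3LYP-D3(BJ)/def2-SVP in the gas phase, energies are told in electronic energy and a barrier is measured from the reactant at its lowest located minimum, save where something else is named. On that convention the calculation gives a 41.1 kcal/mol barrier at ωB97M-V/def2-TZVP//B3LYP-D3(BJ)/def2-SVP in the gas phase, in electronic energy, above the reactant at its lowest located minimum. The blind forecast of 31.0 kcal/mol for the barrier in electronic energy above the reactant at its lowest located minimum at ωB97M-V/def2-TZVP//B3LYP-D3(BJ)/def2-SVP in the gas phase lies 10.1 kcal/mol under the calculated value.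

Now walk through the kinds of energy, starting from that electronic value. Zero-point energy comes first, and with it the saddle point stands at a 40.1 kcal/mol barrier at ωB97M-V/def2-TZVP//B3LYP-D3(BJ)/def2-SVP in the gas phase, in electronic energy with zero-point energy, above the reactant at its lowest located minimum. Enthalpy is the next kind, with a 39.6 kcal/mol barrier at ωB97M-V/def2-TZVP//B3LYP-D3(BJ)/def2-SVP in the gas phase, in enthalpy, above the reactant at its lowest located minimum. Free energy then enters as a 41.3 kcal/mol barrier at ωB97M-V/def2-TZVP//B3LYP-D3(BJ)/def2-SVP in the gas phase, in free energy (harmonic, 1 atm), above the reactant at its lowest located minimum. Treating the low modes after Grimme brings a 40.7 kcal/mol barrier at ωB97M-V/def2-TZVP//B3LYP-D3(BJ)/def2-SVP in the gas phase, in free energy (low modes after Grimme, 1 atm), above the reactant at its lowest located minimum.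

The standard state of a free energy says at which pressure or concentration every species is taken to stand. On the molar standard state the calculation reports a 41.3 kcal/mol barrier at ωB97M-V/def2-TZVP//B3LYP-D3(BJ)/def2-SVP in the gas phase, in free energy (harmonic, 1 M), above the reactant at its lowest located minimum. The same state with Grimme's treatment of the low modes brings a 40.7 kcal/mol barrier at ωB97M-V/def2-TZVP//B3LYP-D3(BJ)/def2-SVP in the gas phase, in free energy (low modes after Grimme, 1 M), above the reactant at its lowest located minimum.

Then there is the starting point of the count. The minimum at the reactant end of the path is a starting point of its own. Counted from it, the saddle point stands at a 41.1 kcal/mol barrier at ωB97M-V/def2-TZVP//B3LYP-D3(BJ)/def2-SVP in the gas phase, in electronic energy, above the minimum at the reactant end of the path.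

Last, where does the step lead? The step has a 4.3 kcal/mol reaction energy at ωB97M-V/def2-TZVP//B3LYP-D3(BJ)/def2-SVP in the gas phase, in electronic energy, between the minima at the two ends of the path. Its ends show a 4.3 kcal/mol reaction energy at ωB97M-V/def2-TZVP//B3LYP-D3(BJ)/def2-SVP in the gas phase, in electronic energy, between the reactant and the product, each at its lowest located minimum. The step also shows a 3.3 kcal/mol reaction energy at B3LYP-D3(BJ)/def2-SVP in the gas phase, in electronic energy, between the minima at the two ends of the path. The blind forecast of -4.0 kcal/mol for the reaction energy in electronic energy between the reactant and the product, each at its lowest located minimum at ωB97M-V/def2-TZVP//B3LYP-D3(BJ)/def2-SVP in the gas phase lies 8.3 kcal/mol under the calculated value.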